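The first thought on seeing `[CH3:3][OH:1].CC(=O)OC[C:9](C(F)F)=[O:8]>>[CH2:3]=[O:1].CC(=O)OC[C@@H:9](C(F)F)[OH:8]` would be of two hydrogens moving in one cyclic arrangement, with no metal there to serve as a template. As drawn, from left to right, this step is an uncatalysed transfer of two hydrogens from an alcohol to a carbonyl group. Partner A is `[CH3:3][OH:1]`, which bears O1, C3, H1 and H3, and partner B is `CC(=O)OC[C:9](=[O:8])C(F)F`, which bears O8 and C9. Reading the drawing, H3-C3 and O1-H1 break, H3-C9 and H1-O8 form, C3-O1 rises to a double bond and C9-O8 drops to a single bond. C9 bears a difluoromethyl group and an acetoxymethyl group.

The forecaster reasoned that the difluoromethyl group would draw electron density from C9 and make that carbon a better acceptor of H3. The forecaster judged partner A to be a poor source of hydrogen, because its carbonyl product would be relatively unstabilized. It reasoned that the gain on one side and the cost on the other would nearly balance, and that the transition state should be central. H3 should sit about equally shared between C3 and C9. A stretch of H3-C3 well past its normal length was expected, and O1-H1 should stretch to a lesser degree. The forecaster assumed that a step with no Lewis acid would be intrinsically expensive, and that joining two molecules should add a penalty in free energy. The fluorine atoms should bring that cost down somewhat. The forecaster inferred a single figure for the free-energy barrier from these opposing effects.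

The account now turns to the calculation, where what follows is free energy (low modes after Grimme, 1 M) at ωB97M-V/def2-TZVP on geometries from B3LYP-D3(BJ)/def2-SVP in the gas phase wherever nothing else is named, with each barrier counted from the separated molecules. The path runs in one stage, and its saddle point has a single imaginary frequency of 1413i cm-1. Between the two sides of the step the calculation places a reaction energy of 0.5 kcal/mol in free energy (low modes after Grimme, 1 M) between the separate, relaxed molecules of the two sides at ωB97M-V/def2-TZVP//B3LYP-D3(BJ)/def2-SVP in the gas phase. For the frontier orbitals of the two molecules, the gap from the HOMO of partner A to the LUMO of partner B at B3LYP-D3(BJ)/def2-SVP, 5.6 eV, is smaller than the gap from the HOMO of partner B to the LUMO of partner A at B3LYP-D3(BJ)/def2-SVP, 9.0 eV.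

The next question is how high the step stands, and what reaching the saddle point costs each molecule. On the cost of deformation, the electronic distortion energy of partner B at B3LYP-D3(BJ)/def2-SVP in the gas phase, 17.1 kcal/mol, is smaller than that of partner A, 41.5 kcal/mol. The 41.5 kcal/mol of electronic energy to distort partner A, the 17.1 kcal/mol of electronic energy to distort partner B and the electronic interaction energy of -41.3 kcal/mol between them add up to the barrier of 17.3 kcal/mol in electronic energy above the separated molecules at B3LYP-D3(BJ)/def2-SVP in the gas phase. In free energy the step has a barrier in free energy (low modes after Grimme, 1 M) above the separated molecules at ωB97M-V/def2-TZVP//B3LYP-D3(BJ)/def2-SVP in the gas phase that comes to 36.5 kcal/mol. The blind forecast of 38.0 kcal/mol for the barrier in free energy (low modes after Grimme, 1 M) above the separated molecules at ωB97M-V/def2-TZVP//B3LYP-D3(BJ)/def2-SVP in the gas phase lies 1.5 kcal/mol over the calculated value and counts as a hit.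

The geometry of the saddle point comes next, beginning with the bonds that break. The carbon end starts from H3-C3 measuring 1.11 Å at the reactant end of the path and stands at H3-C3 measuring 1.34 Å at the transition state. The forecast of 1.38 Å for H3-C3 is 0.04 Å longer than the calculated value and counts as a hit. On the oxygen end, the optimised structure takes O1-H1 measuring 0.97 Å at the reactant end of the path to O1-H1 measuring 1.15 Å at the transition state. The forecast of 1.15 Å for O1-H1 is exactly the calculated value and counts as a hit. For the bonds that form, the saddle point has H3-C9 measuring 1.33 Å and H1-O8 measuring 1.24 Å. The path ends with H3-C9 measuring 1.10 Å at the product end of the path and H1-O8 measuring 0.98 Å.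

How far each bond has changed is the remaining question. By bond order is meant the Wiberg bond order in the IAO basis, by charge the IAO charge, at B3LYP-D3(BJ)/def2-SVP. Of the bonds that break, the bond order of H3-C3 at the transition state, 0.46, and that of O1-H1, 0.48, are about the same. Of the bonds that form, the bond order of H3-C9 at the transition state, 0.46, is larger than that of H1-O8, 0.39. The carbon-oxygen bonds appear as C3-O1 with a bond order of 1.32 at the transition state and C9-O8 with a bond order of 1.31. Across the two molecules, partner A has given up 0.27 e of charge at the transition state, and partner B has taken up 0.27 e of charge at the transition state.

Measured against the two ends of the path, H3-C3 has made 52% of its change in bond order at the transition state, and H3-C9 has made 50% of its change in bond order. H3-C3 and H3-C9 are about equally far along at the transition state. For H1, passing from O1 to O8, O1-H1 has made 46% of its change in bond order at the transition state, and H1-O8 has made 46% of its change in bond order. H1-O8 and O1-H1 are about equally far along at the transition state. Along the path H3-C3 and O1-H1 change together. On average the four forming and breaking bonds stand at 48% of their change in bond order at the transition state. On the position of the saddle point, the blind forecast that the transition state would be central holds: the saddle point is central.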